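At the reactant end of the path the molecule is an open chain, and the discussion starts with what the drawing shows there. The step as drawn is `C/[N:7]=[C:9](\c1ccc(-c2ccc(Cl)cc2)cc1)[N:4]=[N+:5]=[N-:6]>>C[n:7]1[c:9](-c2ccc(-c3ccc(Cl)cc3)cc2)[n:4][n:5][n:6]1`. The step drawn here, read from left to right, is an azide-tetrazole ring closure.

On the left, C9 is the centre of the reacting unit. It has three neighbours: a ring of the chlorinated biaryl group, N4, and N7, to which it is drawn with a double bond. N7 bears the methyl group. From C9 runs a chain of three nitrogens, N4, N5 and N6, drawn with double bonds between them, a formal positive charge on N5 and a formal negative charge on N6. N6, the outer end of this chain, has no bond to N7 on the left.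

On the right, the same five atoms, C9, N4, N5, N6 and N7, make up a five-membered ring. The methyl group remains on N7 and the biaryl group remains on C9, and the formal charges of the chain are gone. The drawing asks for one new bond, N7-N6, and no bond breaks.

By bond order is meant the Wiberg bond order in the IAO basis, by charge the IAO charge. In these terms further bonds change: C9-N4 goes up in order, while N7-C9 and N5-N6 go down, although in the Kekulé form of the ring N5-N6 is still written as a double bond and N4-N5 drops from double to single.

Several questions stand open at this point. In how many stages do these bonds change? Where on the path does the transition state lie? How high is it, and how far has the ring bond come there?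

What follows is electronic energy at B3LYP-D3(BJ)/def2-SVP in the gas phase wherever nothing else is named, with each barrier counted from the minimum at the reactant end of the path.

The path as a whole comes next. Along the path the bonds change in one stage.

The transition state is the next place to fix. The transition state comes at 32% of the stretch of the path in which the bonds change, and judged by how far the bond changes have come, the transition state is early.

At that saddle point the atoms to look at are N6 and N7, the two ends of the ring bond to come. 32% into the stretch of the path in which the bonds change, the electronic energy at B3LYP-D3(BJ)/def2-SVP in the gas phase stands at 13.0 kcal/mol above the minimum at the reactant end of the path; N7-N6 is 2.20 Å long (bond order 0.32). The climb comes out as a 13.0 kcal/mol barrier in electronic energy above the minimum at the reactant end of the path at B3LYP-D3(BJ)/def2-SVP in the gas phase, set beside a 13.9 kcal/mol barrier in electronic energy above the minimum at the reactant end of the path at ωB97M-V/def2-TZVP//B3LYP-D3(BJ)/def2-SVP in the gas phase.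

Where on the path does N7-N6 reach the midpoint of its change? N7-N6 reaches half of its change at 58% of the stretch of the path in which the bonds change.

One point beyond the saddle remains to be told. The atoms to watch there are again N7 and N6. 96% into the stretch of the path in which the bonds change, the electronic energy at B3LYP-D3(BJ)/def2-SVP in the gas phase stands at 11.3 kcal/mol below the minimum at the reactant end of the path; N7-N6 is 1.46 Å long (bond order 1.10). The point at 96% of that stretch is not the path's end: its energy stands 6.8 kcal/mol above the minimum at the product end of the path. The step as drawn has a reaction energy of -18.1 kcal/mol in electronic energy between the minima at the two ends of the path at B3LYP-D3(BJ)/def2-SVP in the gas phase.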